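`C[Si](C)(C)O/[CH:6]=[CH:2]/[CH2:1][B:9]1OCCO1`

Start from the drawing. In the reactant, B9 sits on the methylene carbon C1 and is bound to the two oxygens of its ring. C1 is joined to C2, C2 is double-bonded to C6, and C6 carries the trimethylsilyloxy group.

The step as drawn: `C[Si](C)(C)O/[CH:6]=[CH:2]/[CH2:1][B:9]1OCCO1>>C[Si](C)(C)O[C@H:6]([CH:2]=[CH2:1])[B:9]1OCCO1`.

B9-C1 breaks and B9-C6 forms. C1-C2 rises to a double bond and C2-C6 drops to a single bond. In the product, C6 carries both the silyloxy oxygen and B9, and C1 is the end of a vinyl group.

The step drawn here, read from left to right, is a 1,3-borotropic shift of an allylboron compound.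

The forecaster reasoned that the two ring oxygens would quench the empty p orbital on boron. It argued that a boronate ester would migrate more reluctantly than a dialkylborane, since the shift would rely on boron accepting electron density from the allyl system. It expected a barrier above that of simple allylboranes. The silyloxy group should help carry the negative charge on the allyl unit, and it should also make C6 resist the incoming boron. The forecaster judged that these two effects would roughly offset. For the end of the step, the forecaster reasoned that the reactant would give up enol ether conjugation and alkene substitution. It judged that oxygen and boron on one carbon would bring a stabilising interaction smaller than that loss. The forecaster concluded that the product would lie above the reactant.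

Now the energies. Unless something else is named, an energy here is an electronic energy at ωB97M-V/def2-TZVP on geometries from B3LYP-D3(BJ)/def2-SVP in the gas phase, and a barrier is counted from the reactant at its lowest located minimum. For this shift the calculation finds a barrier of 44.4 kcal/mol in electronic energy above the reactant at its lowest located minimum at ωB97M-V/def2-TZVP//B3LYP-D3(BJ)/def2-SVP in the gas phase. The blind forecast of 34.0 kcal/mol for the barrier in electronic energy above the reactant at its lowest located minimum at ωB97M-V/def2-TZVP//B3LYP-D3(BJ)/def2-SVP in the gas phase lies 10.4 kcal/mol under the calculated value.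

Next comes a barrier of 43.3 kcal/mol in electronic energy with zero-point energy above the reactant at its lowest located minimum at ωB97M-V/def2-TZVP//B3LYP-D3(BJ)/def2-SVP in the gas phase. The enthalpy of activation is the enthalpy of the transition state minus that of the reactant: the electronic gap with zero-point and thermal corrections and the pressure-volume term. Here that kind of energy yields a barrier of 42.6 kcal/mol in enthalpy above the reactant at its lowest located minimum at ωB97M-V/def2-TZVP//B3LYP-D3(BJ)/def2-SVP in the gas phase. Going from electronic energy to enthalpy at B3LYP-D3(BJ)/def2-SVP in the gas phase lowers the barrier, counted from the reactant at its lowest located minimum, by 1.8 kcal/mol.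

On to free energy, where the harmonic treatment yields a barrier of 46.9 kcal/mol in free energy (harmonic, 1 atm) above the reactant at its lowest located minimum at ωB97M-V/def2-TZVP//B3LYP-D3(BJ)/def2-SVP in the gas phase. Going from electronic energy to free energy (harmonic, 1 atm) at B3LYP-D3(BJ)/def2-SVP in the gas phase raises the barrier, counted from the reactant at its lowest located minimum, by 2.5 kcal/mol. The treatment of the low modes comes next, with a barrier of 45.1 kcal/mol in free energy (low modes after Grimme, 1 atm) above the reactant at its lowest located minimum at ωB97M-V/def2-TZVP//B3LYP-D3(BJ)/def2-SVP in the gas phase. Going from electronic energy to free energy (low modes after Grimme, 1 atm) at B3LYP-D3(BJ)/def2-SVP in the gas phase moves the barrier, counted from the reactant at its lowest located minimum, by 0.7 kcal/mol, which counts as about the same. Then the standard state changes. The harmonic route stands at a barrier of 46.9 kcal/mol in free energy (harmonic, 1 M) above the reactant at its lowest located minimum at ωB97M-V/def2-TZVP//B3LYP-D3(BJ)/def2-SVP in the gas phase. The low-mode route stands at a barrier of 45.1 kcal/mol in free energy (low modes after Grimme, 1 M) above the reactant at its lowest located minimum at ωB97M-V/def2-TZVP//B3LYP-D3(BJ)/def2-SVP in the gas phase.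

Now the same geometries under other methods. With the saddle point and the minima on both sides kept as optimised at B3LYP-D3(BJ)/def2-SVP, the barrier in electronic energy above the reactant at its lowest located minimum in the gas phase comes to 44.6 kcal/mol at B3LYP-D3(BJ)/def2-SVP, 48.1 kcal/mol at B3LYP/6-31G(d), 47.6 kcal/mol at B3LYP-D3(BJ)/def2-TZVP, 42.8 kcal/mol at M06-2X/6-311+G(d,p) and 44.4 kcal/mol at ωB97M-V/def2-TZVP. Going from B3LYP-D3(BJ)/def2-SVP to B3LYP/6-31G(d)//B3LYP-D3(BJ)/def2-SVP, in electronic energy in the gas phase, raises the barrier, counted from the reactant at its lowest located minimum, by 3.5 kcal/mol. Going from B3LYP-D3(BJ)/def2-SVP to B3LYP-D3(BJ)/def2-TZVP//B3LYP-D3(BJ)/def2-SVP, in electronic energy in the gas phase, raises the barrier, counted from the reactant at its lowest located minimum, by 3.0 kcal/mol. Going from B3LYP-D3(BJ)/def2-SVP to M06-2X/6-311+G(d,p)//B3LYP-D3(BJ)/def2-SVP, in electronic energy in the gas phase, lowers the barrier, counted from the reactant at its lowest located minimum, by 1.8 kcal/mol.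

Last, where the step leads. The path ends with a reaction energy in electronic energy between the minima at the two ends of the path at ωB97M-V/def2-TZVP//B3LYP-D3(BJ)/def2-SVP in the gas phase that comes to 7.3 kcal/mol. The geometry's own method has a reaction energy in electronic energy between the minima at the two ends of the path at B3LYP-D3(BJ)/def2-SVP in the gas phase that comes to 7.9 kcal/mol. The calculation also has a reaction energy in electronic energy between the separate, relaxed molecules of the two sides at ωB97M-V/def2-TZVP//B3LYP-D3(BJ)/def2-SVP in the gas phase that comes to 7.6 kcal/mol. The blind forecast of 4.0 kcal/mol for the reaction energy in electronic energy between the separate, relaxed molecules of the two sides at ωB97M-V/def2-TZVP//B3LYP-D3(BJ)/def2-SVP in the gas phase lies 3.6 kcal/mol under the calculated value.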